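Note to self, drawing first: in `N[C:5](N)=[C:3](O)[N:9]=[CH2:8]>>N[C:5]1(N)[CH2:8][N:9]=[C:3]1O`, C5 carries two amino groups, C3 next to it carries a hydroxyl group, and N9 sits on C3 with the methylene carbon C8 at the end of the chain. The steps of one class all share one pattern of changing bonds between the same elements; in this step a carbon-carbon bond forms, a carbon-nitrogen single bond becomes a double bond, a carbon-carbon double bond becomes a single bond and a carbon-nitrogen double bond becomes a single bond; the members are steps that start from one molecule, taken from a public data set and computed anew. For the class it counts which bonds change and which of them share an atom, nothing else in the molecule; no member has more than 10 non-hydrogen atoms. The reactant is one open chain with alternating double bonds: C5 is double-bonded to C3, C3 is single-bonded to N9, and N9 is double-bonded to C8. Both ends of that chain are carbons, C5 with its two amino groups and C8 with its two hydrogens. The reacting atoms are these four backbone atoms, C5, C3, N9 and C8. The two chain ends join: C5-C8 forms as a new bond. In the same step, C3-C5 drops to a single bond, C3-N9 rises to a double bond, and C8-N9 drops to a single bond. At the saddle point, the reacting atoms form a ring of four atoms. The product, `N[C:5]1(N)[CH2:8][N:9]=[C:3]1O`, is a four-membered ring: C5 is now a saturated ring carbon with both amino groups, C8 is a ring methylene group between C5 and N9, and the hydroxyl group stands on C3 at the ring's carbon-nitrogen double bond. On geometries from B3LYP-D3(BJ)/def2-SVP throughout: electronic energies in the gas phase, with barriers from the minimum at the reactant end of the path. At B3LYP-D3(BJ)/def2-SVP this step's barrier is 37.9 kcal/mol, at ωB97M-V/def2-TZVP 34.4 kcal/mol: a move by -3.5 kcal/mol. That move has a median of -0.8 kcal/mol in its class (289 steps computed alike) and runs from -3.4 kcal/mol to +0.7 kcal/mol in eight of ten: this step lies under the lower end of that span. Here the allowance outweighs the class's median move, -0.8 kcal/mol; take the barrier at B3LYP-D3(BJ)/def2-SVP of a next step computed alike and add the median of its class; the barrier at ωB97M-V/def2-TZVP should lie within 2.6 kcal/mol of that: it held in eight of ten or more of these steps. If nothing is added, this step's barrier at B3LYP-D3(BJ)/def2-SVP is 3.5 kcal/mol off the one at ωB97M-V/def2-TZVP; with the median added the sum reads 37.1 kcal/mol and misses by 2.7 kcal/mol: outside the allowance. This step belongs to the 289 steps counted.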